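On the left of `CCC(=O)c1ccc(/[N:4]=[C:3](\C)[N:9]=[N+:7]=[N-:5])cc1>>CCC(=O)c1ccc(-[n:4]2[c:3](C)[n:9][n:7][n:5]2)cc1`, N4 carries a benzene ring with a propanoyl group in the para position, C3 carries a methyl group, and N9 begins the azide chain N9, N7, N5. The bond N4-N5 forms. The drawn product holds a ring of five atoms, one carbon and four nitrogens, with the benzene ring attached to one of those nitrogens.

As drawn, from left to right, this step is an azide-tetrazole ring closure.

From these structures, the forecaster reasoned that the lone pair on N4 would attack N5. It expected the main cost to be bending the azide unit and bringing the two nitrogens within bonding distance. The forecaster thought the propanoyl group would draw that lone pair into the benzene ring and raise the barrier. The forecaster judged that the methyl group on C3 would help only weakly. The closure was expected to run downhill because a new sigma bond and a stabilized ring would form. The open azide would give up some stabilization of its own.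

How high is the climb from the open chain to the ring? Unless something else is named, an energy here is an electronic energy at ωB97M-V/def2-TZVP on geometries from B3LYP-D3(BJ)/def2-SVP in the gas phase, and a barrier is counted from the reactant at its lowest located minimum. The calculation gives a 16.4 kcal/mol barrier in electronic energy above the reactant at its lowest located minimum at ωB97M-V/def2-TZVP//B3LYP-D3(BJ)/def2-SVP in the gas phase. The blind forecast of 18.0 kcal/mol for the barrier in electronic energy above the reactant at its lowest located minimum at ωB97M-V/def2-TZVP//B3LYP-D3(BJ)/def2-SVP in the gas phase was 1.6 kcal/mol too high, which counts as a hit.

The count can also start elsewhere, which gives a 15.3 kcal/mol barrier in electronic energy above the minimum at the reactant end of the path at ωB97M-V/def2-TZVP//B3LYP-D3(BJ)/def2-SVP in the gas phase.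

A chemist reading this will next ask how much the number moves with the method. Here the structures stay put and only the energy recipe changes: with the saddle point and the minima on both sides kept as optimised at B3LYP-D3(BJ)/def2-SVP, the barrier in electronic energy above the reactant at its lowest located minimum in the gas phase comes to 16.0 kcal/mol at B3LYP-D3(BJ)/def2-SVP, 14.7 kcal/mol at B3LYP/6-31G(d), 16.3 kcal/mol at PBE0-D3(BJ)/def2-TZVP, 17.6 kcal/mol at ωB97X-D/def2-SVP and 16.4 kcal/mol at ωB97M-V/def2-TZVP. Taking those entries one at a time, set against B3LYP-D3(BJ)/def2-SVP, B3LYP/6-31G(d)//B3LYP-D3(BJ)/def2-SVP lowers the barrier, counted from the reactant at its lowest located minimum, by 1.3 kcal/mol, both in electronic energy in the gas phase. The next entry is a small one: set against B3LYP-D3(BJ)/def2-SVP, PBE0-D3(BJ)/def2-TZVP//B3LYP-D3(BJ)/def2-SVP moves the barrier, counted from the reactant at its lowest located minimum, by 0.3 kcal/mol, which counts as about the same, both in electronic energy in the gas phase. The remaining entry goes the other way: set against B3LYP-D3(BJ)/def2-SVP, ωB97X-D/def2-SVP//B3LYP-D3(BJ)/def2-SVP raises the barrier, counted from the reactant at its lowest located minimum, by 1.6 kcal/mol, both in electronic energy in the gas phase.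

Solvent comes in at the end, with two continuum models for each of two solvents. For the one solvent, going from the gas phase to a conductor-like polarizable continuum model of acetonitrile at B3LYP-D3(BJ)/def2-SVP, in electronic energy, moves the barrier, counted from the reactant at its lowest located minimum, by 0.5 kcal/mol, which counts as about the same, and going from the gas phase to the SMD (solvation model based on density) continuum model of acetonitrile at B3LYP-D3(BJ)/def2-SVP, in electronic energy, lowers the barrier, counted from the reactant at its lowest located minimum, by 1.3 kcal/mol. For the other, going from the gas phase to a conductor-like polarizable continuum model of toluene at B3LYP-D3(BJ)/def2-SVP, in electronic energy, moves the barrier, counted from the reactant at its lowest located minimum, by 0.3 kcal/mol, which counts as about the same, and going from the gas phase to the SMD (solvation model based on density) continuum model of toluene at B3LYP-D3(BJ)/def2-SVP, in electronic energy, moves the barrier, counted from the reactant at its lowest located minimum, by 1.0 kcal/mol, which counts as about the same.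

That leaves where the step ends up. The ring closure has a reaction energy of -16.9 kcal/mol in electronic energy between the separate, relaxed molecules of the two sides at ωB97M-V/def2-TZVP//B3LYP-D3(BJ)/def2-SVP in the gas phase. The path has a reaction energy of -16.9 kcal/mol in electronic energy between the minima at the two ends of the path at ωB97M-V/def2-TZVP//B3LYP-D3(BJ)/def2-SVP in the gas phase. Beside it stands a reaction energy of -10.5 kcal/mol in electronic energy between the minima at the two ends of the path at B3LYP-D3(BJ)/def2-SVP in the gas phase. The blind forecast of -15.0 kcal/mol for the reaction energy in electronic energy between the separate, relaxed molecules of the two sides at ωB97M-V/def2-TZVP//B3LYP-D3(BJ)/def2-SVP in the gas phase was 1.9 kcal/mol too high, which counts as a hit.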